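What sits at the reacting atoms of this step, and what changes between its two sides?

Start with the drawing, `[Cl:8][C:6][Cl:2].C[SiH:7](C)C>>C[Si:7](C)(C)[C@H:6]([Cl:8])[Cl:2]`. As drawn, from left to right, this step is an insertion of a singlet carbene into the Si-H bond of a hydrosilane. On the left stand two molecules. The carbene `[Cl:8][C:6][Cl:2]` is dichlorocarbene: its carbon, C6, carries two chlorine atoms, Cl8 and Cl2, and these are its only two substituents. The silane `C[SiH:7](C)C` is trimethylsilane: its silicon, Si7, carries three methyl groups and one hydrogen, H7. On the right stands a single molecule, `C[Si:7](C)(C)[CH:6]([Cl:8])[Cl:2]`, which is (dichloromethyl)trimethylsilane. Two bonds are new on that side, C6-Si7 and C6-H7, and C6 is the atom they share. One bond is gone, Si7-H7. H7 passes from Si7 to C6. The product's C6 bears four substituents: Cl8, Cl2, the former H7 and the trimethylsilyl group, which is attached through Si7.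

Only the level of the energy changes: the geometries are those of B3LYP-D3(BJ)/def2-SVP; each reaction energy is taken between the separate, relaxed molecules of the two sides; the energies are electronic, in the gas phase. From B3LYP-D3(BJ)/def2-SVP to ωB97M-V/def2-TZVP this step's reaction energy goes from -85.7 kcal/mol to -83.0 kcal/mol; that is a shift of +2.7 kcal/mol. For this class (39 counted steps), the shift has its median at +2.9 kcal/mol; +1.6 kcal/mol to +3.8 kcal/mol holds eight of ten; this step is among those counted and lies inside that span. On a further step of the class, add 2.9 kcal/mol to the value at B3LYP-D3(BJ)/def2-SVP, and the result estimates its reaction energy at ωB97M-V/def2-TZVP, give or take 1.3 kcal/mol, that span's farthest reach from its median; what the margin covers is the shift's spread among the counted steps, not the error of either level. Worked on this step, -85.7 kcal/mol plus 2.9 kcal/mol makes -82.8 kcal/mol, against -83.0 kcal/mol at ωB97M-V/def2-TZVP, 0.2 kcal/mol away, inside the margin.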